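One bond has to be made and one broken in `C[C:6](=[CH2:3])[O:4][CH2:5]/[CH:9]=[CH:1]/c1cccc(C#N)c1>>C[C:6]([CH2:3][C@@H:1](c1cccc(C#N)c1)[CH:9]=[CH2:5])=[O:4]`: C3-C1 forms and O4-C5 breaks. As drawn, from left to right, this step is a Claisen-type [3,3]-sigmatropic rearrangement of an allyl vinyl or allyl aryl ether, sulfide or amine.

What else has to be known before any energy enters? The remaining changes can be read off the drawing. C6-O4 rises to a double bond, and this is the ketone of the product. C5-C9 rises to a double bond, and C5 ends as the methylene end of a vinyl group on C1. C3-C6 drops to a single bond, and C9-C1 drops to a single bond. C1 keeps the aryl ring with its cyano group, and C6 keeps its methyl group.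

Where do the structures behind the energies come from? The saddle point and the minima on both sides were optimised at B3LYP-D3(BJ)/def2-SVP. At that saddle point the reacting atoms form a ring of six atoms, in a boat shape. Every other level here is a single point on those structures. Three things remain open. How high is the barrier at the level of the geometries? What do the single points give? How large is the shift from one to the other?

The setting, unless another is named: electronic energy, B3LYP-D3(BJ)/def2-SVP, the gas phase, with a barrier measured from the reactant at its lowest located minimum. For the climb from the reactant to the saddle point, the calculation finds a barrier that comes to 28.8 kcal/mol in electronic energy above the reactant at its lowest located minimum at B3LYP-D3(BJ)/def2-SVP in the gas phase. The first single point brings a barrier that comes to 35.6 kcal/mol in electronic energy above the reactant at its lowest located minimum at ωB97M-V/def2-TZVP//B3LYP-D3(BJ)/def2-SVP in the gas phase. The second single point brings a barrier that comes to 35.3 kcal/mol in electronic energy above the reactant at its lowest located minimum at ωB97X-D/def2-TZVP//B3LYP-D3(BJ)/def2-SVP in the gas phase.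

A sceptic also asks about the far end of the path: where does the product stand against the reactant? The optimised minima carry a reaction energy of -15.2 kcal/mol in electronic energy between the reactant and the product, each at its lowest located minimum at B3LYP-D3(BJ)/def2-SVP in the gas phase. The first single point on those minima assigns a reaction energy of -17.3 kcal/mol in electronic energy between the reactant and the product, each at its lowest located minimum at ωB97M-V/def2-TZVP//B3LYP-D3(BJ)/def2-SVP in the gas phase. The second assigns a reaction energy of -17.4 kcal/mol in electronic energy between the reactant and the product, each at its lowest located minimum at ωB97X-D/def2-TZVP//B3LYP-D3(BJ)/def2-SVP in the gas phase.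

Only now can the shift on this one saddle point be stated, level by level, in the same sequence. For the first single point, from B3LYP-D3(BJ)/def2-SVP to ωB97M-V/def2-TZVP//B3LYP-D3(BJ)/def2-SVP the barrier, counted from the reactant at its lowest located minimum, rises by 6.8 kcal/mol; both barriers are in electronic energy in the gas phase. For the second, from B3LYP-D3(BJ)/def2-SVP to ωB97X-D/def2-TZVP//B3LYP-D3(BJ)/def2-SVP the barrier, counted from the reactant at its lowest located minimum, rises by 6.5 kcal/mol; both barriers are in electronic energy in the gas phase.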